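The question: for the step `C1COCCN1C(Oc1ccc2c(c1)C[N:4](CC1CC1)CC2)=O.[CH3:9][Br:7]>>O=C(Oc1ccc2c(c1)C[N@@+:4](CC1CC1)([CH3:9])CC2)N1CCOCC1.[Br-:7]`, which bonds change, what does the transition state look like, and how high does the barrier lie?

N4-C9 forms and C9-Br7 breaks. The step is a displacement of halide from an alkyl halide by a tertiary amine. N4 is a ring nitrogen in a six-membered ring fused to the benzene ring. It has three carbon neighbours, namely two ring methylene carbons and the methylene carbon of the cyclopropylmethyl group, and it bears no hydrogen. C9 carries three hydrogens and Br7. In the product, N4 has four carbon neighbours and a formal positive charge, and Br7 is a bromide anion. The carbonyl group with its morpholine ring is attached through oxygen to the benzene ring, and none of its bonds is among those that change.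

What are the lengths of the two bonds at the saddle point, and what angle do N4, C9 and Br7 make there? For comparison, the calculation yields C9-Br7 measuring 1.94 Å at the reactant end of the path and N4-C9 at 1.49 Å at the path's end. The optimised saddle point has 1.96 Å for N4-C9 and 2.45 Å for C9-Br7 in the transition state, with an angle N4-C9-Br7 of 179° at the transition state.

What bonding do these distances carry? On this point, GFN2-xTB supplied both the charges and the Wiberg bond orders. The transition state has an N4-C9 bond order of 0.37 at the saddle beside a C9-Br7 bond order of 0.57.

Which partner gives electrons? In the calculation, the substrate has given up charge at the saddle point, and the bromomethane has taken up charge at the saddle point.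

How high is the step? A neural network potential named OrbMol v2 gave both geometries and energies. For what comes next, counting starts at the isolated molecules, with gas-phase electronic energy, if nothing else is said. This step has a barrier that comes to 21.4 kcal/mol. The path was traced from a single starting conformer. The potential approximates ωB97M-V in def2-TZVPD.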